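In `C[C:7]([CH:3]=[CH2:1])=[CH2:8].O=[N+]([O-])[CH:9]=[CH2:4]>>C[C:7]1=[CH:3][CH2:1][C@H:9]([N+](=O)[O-])[CH2:4][CH2:8]1` the bonds to make are C1-C9 and C8-C4, and no bond has to be broken outright. As drawn, from left to right, this step is a Diels-Alder reaction. The diene `[CH2:1]=[CH:3][C:7](=[CH2:8])C` is a chain of four carbons, C1, C3, C7 and C8, with double bonds at C1-C3 and C7-C8 and a single bond at C3-C7. C1 and C8 are its methylene ends, C3 carries one hydrogen and C7 carries a methyl group. The partner `[CH2:4]=[CH:9][N+](=O)[O-]` has a double bond at C9-C4. C4 is a methylene end, and C9 carries one hydrogen and the nitro group, drawn with a positive charge on nitrogen and a negative charge on one oxygen. The new bond C1-C9 joins one end of the diene to the nitro-bearing carbon, and the new bond C8-C4 joins the other end to the methylene carbon. C1-C3, C7-C8 and C9-C4 each drop to a single bond, and C3-C7 rises to a double bond. New in the product is a six-membered carbon ring, and C9 is now a stereocentre as drawn, bearing the nitro group, one hydrogen, C1 and C4.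

In this class two molecules meet at the saddle point; its barriers here are measured from the separated molecules, at B3LYP-D3(BJ)/def2-SVP, gas phase, on that level's own geometries and harmonic frequencies. The energy that vibrations keep at absolute zero, the zero-point energy, differs between starting point and saddle point: that difference is added to the electronic barrier. With zero-point energy the barrier of this step reads 8.7 kcal/mol, in electronic energy 6.9 kcal/mol: they differ by the correction, +1.8 kcal/mol. +1.7 kcal/mol is the median correction over 3,922 of the class's steps, and +1.3 kcal/mol to +2.1 kcal/mol holds four in five of them; the step told here lies inside that range. For a further step of the class: its electronic barrier plus 1.7 kcal/mol, margin 0.4 kcal/mol: enough in at least four of five counted steps. Here: 6.9 kcal/mol plus 1.7 kcal/mol makes 8.6 kcal/mol, against 8.7 kcal/mol computed: 0.1 kcal/mol apart, inside the margin. With the geometries unchanged, a better level, ωB97M-V/def2-TZVP, gives this step an electronic barrier of 14.5 kcal/mol.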